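How high is the barrier when the alkyne and the azide react in `COc1cccc([S@@+]([O-])c2nc3c(N)ncnc3n2CCC[C:5]#[CH:1])c1.c1([N:7]=[N+:3]=[N-:4])ccc(OC)cc1>>COc1ccc(-[n:7]2[cH:1][c:5](CCCn3c([S@+]([O-])c4cccc(OC)c4)nc4c(N)ncnc43)[n:4][n:3]2)cc1`, and how long are the forming bonds at the saddle point?

On seeing the structures, the forecaster thought that the new bonds should form in one step, with the azide bending strongly at N3 and the alkyne bending away from linearity. In kind, the step is a cycloaddition of an azide to a terminal alkyne that gives the 1,4-triazole. The forecaster saw the structures, the bonds that change, the method and what was asked, but no number.

Let us read the drawing slowly. C1 is the alkyne carbon that bears the hydrogen, and C5 bears the chain. N7 bears the anisyl ring, and N4 is the far nitrogen of the azide. C1-N7 forms, C5-N4 forms, and the product holds both in its triazole ring.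

Now the barrier. The forecaster reasoned that the bending would be the main cost. It thought that orbital interaction at the transition state would repay that cost only in part, despite the very exothermic overall reaction. It judged that the methoxy group should have little effect on the azide. The forecaster thought that the sulfoxide and purine unit sat too far away to act electronically on the alkyne. That large unit might lie against the anisyl ring in the reactants, and the forecaster expected the contact to be only partly retained at the transition state. The forecaster concluded that this should raise the barrier over the value from separated partners. On these costs it guessed a figure.

Next, the lengths. The forecaster reasoned that the terminal nitrogen N4 should run slightly ahead of the substituted nitrogen N7. That should favour a shorter C5-N4 distance. The forecaster thought that the alkyl group on C5 would partly offset this, and that the open carbon C1 could approach more easily. It concluded that N4 would lead slightly, and it guessed a length for each forming bond.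

Now we can turn to the calculation. Behind energies and coordinates stands a neural network potential named OrbMol v2. The potential stands in for ωB97M-V/def2-TZVPD. Energies and geometries both include a correction from a small network trained on related steps at the potential's target DFT level. Barriers are counted from the complex of both partners, as gas-phase electronic energy.

For the height of the saddle point, the calculation returns a barrier that comes to 22.8 kcal/mol. The blind guess of 22.0 kcal/mol for the barrier turned out 0.8 kcal/mol too low. The step as a whole shows a reaction energy of -69.1 kcal/mol from the first minimum to the last. Only one starting arrangement and conformer of the partners was followed.

Look next at the transition state itself. Charges and Wiberg bond orders were computed with GFN2-xTB. The forming bonds there show a bond order of 0.24 for C1-N7 in the transition structure and a bond order of 0.28 for C5-N4. The drawn multiple bonds beside them show a bond order of 2.57 for C1-C5 and a bond order of 2.05 for N3-N4.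

Take C1-N7. The optimised structure has C1-N7 at 2.17 Å at the saddle. The guess of 2.19 Å for C1-N7 was 0.02 Å too long. The triazole shows C1-N7 of length 1.35 Å at the product end of the path.

That leaves C5-N4. The triazole shows C5-N4 of length 1.36 Å at the product end, and the saddle point shows C5-N4 at 2.11 Å in the transition state. The forecast of 2.11 Å for C5-N4 came out right to the printed digit.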